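`COC(=O)O[C:2]1=[C:6](C(=O)OC)[C@H:9]2CC[C@@H:8]1[C:3]2=[O:1]`

Start with the ketone carbon C3 in `COC(=O)O[C:2]1=[C:6](C(=O)OC)[C@H:9]2CC[C@@H:8]1[C:3]2=[O:1]`: its two neighbours, C8 and C9, each carry one hydrogen, and next to them C2 bears a methyl carbonate group through oxygen while C6 bears a methyl ester. The other side of the arrow holds `COC(=O)O[C:2]1=[CH:8]CC[CH:9]=[C:6]1C(=O)OC` and `[C-:3]#[O+:1]`. As drawn, from left to right, this step is a cheletropic loss of carbon monoxide from a cyclic ketone to a diene. The starting ketone is a bicycle, in which a six-membered carbon ring carries a one-carbon carbonyl bridge across two opposite ring atoms. Those two atoms are C8 and C9, and a chain of two methylene groups links them on one side of the ring. On the other side, C8 is bonded to C2 and C9 to C6, and the C6-C2 bond is the ring's double bond. C3 carries nothing beyond C8, C9 and O1. C9-C3 and C8-C3 both break, and C3 leaves the ring with its oxygen O1. No bond forms between atoms that were apart. What is new on the product side lies in the ring's double bonds: C2-C8 rises to a double bond, C9-C6 rises to a double bond, and C6-C2 drops to a single bond. In the product, the carbonate oxygen on C2 and the ester carbonyl carbon on C6 are each bonded directly to the diene. C3-O1, a double bond in the ketone, is drawn as a triple bond in carbon monoxide, with a formal minus charge on C3 and a formal plus charge on O1. Only the level of the energy changes: the geometries are those of B3LYP-D3(BJ)/def2-SVP; by reaction energy is meant the difference between the separate, relaxed molecules of the two sides; the comparison is of electronic energies in the gas phase. For this step the calculation gives a reaction energy of 11.6 kcal/mol at B3LYP-D3(BJ)/def2-SVP and of 5.8 kcal/mol at B3LYP-D3(BJ)/def2-TZVP: a shift of -5.8 kcal/mol. Within the class, over 454 counted steps, shifts run from -6.9 kcal/mol to -5.6 kcal/mol in eight cases of ten, with a median of -6.3 kcal/mol; among those counted, this step lies inside that span. Given a further step of the class, its reaction energy at B3LYP-D3(BJ)/def2-SVP less 6.3 kcal/mol stands for the one at B3LYP-D3(BJ)/def2-TZVP; the margin is 0.7 kcal/mol, as far as that span reaches from the median; that margin is on the change of level alone. Worked on this step, 11.6 kcal/mol less 6.3 kcal/mol makes 5.3 kcal/mol; the calculation at B3LYP-D3(BJ)/def2-TZVP has 5.8 kcal/mol; the difference, 0.5 kcal/mol, is inside the margin.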